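Question: for the step `Clc1ccc([N:7]=[N+:1]=[N-:4])cc1.CS(=O)(=O)[C:8](C)=[CH2:5]>>CS(=O)(=O)[C@:8]1(C)[N:4]=[N:1][N:7](c2ccc(Cl)cc2)[CH2:5]1`, how high is the barrier on one set of geometries at each level of theory?

Two new bonds have to be made, N7-C5 and N4-C8. Nothing has to break outright. N7-N1 drops to a single bond, and C5-C8 drops to a single bond as well. N7 is the azide nitrogen that carries the chlorine-bearing aryl ring, N1 is the central nitrogen and N4 the terminal one. On the alkene, C5 is the methylene end, and C8 bears a methyl group and the methylsulfonyl group. So N7 ends up on the methylene carbon and N4 on the carbon with the sulfonyl group. The product holds a five-membered ring of N7, N1, N4, C8 and C5. As drawn, from left to right, this step is a 1,3-dipolar cycloaddition of an azide to an alkene.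

At the saddle point the reacting atoms form a ring of five atoms. The saddle point and the minima on both sides were optimised at B3LYP-D3(BJ)/def2-SVP, and every other level here is a single point on those geometries. What does going from that level to each of the others do to the barrier? What barrier stands at each level? And what reaction energy?

The setting, unless another is named: electronic energy, B3LYP-D3(BJ)/def2-SVP, the gas phase, with a barrier measured from the separated molecules. For a change of basis set alone, set against B3LYP-D3(BJ)/def2-SVP, B3LYP-D3(BJ)/6-31G(d)//B3LYP-D3(BJ)/def2-SVP moves the barrier, counted from the separated molecules, by 0.8 kcal/mol: the two values count as about the same; both barriers are in electronic energy in the gas phase. For a change of functional on the same basis set, set against B3LYP-D3(BJ)/def2-SVP, PBE0-D3(BJ)/def2-SVP//B3LYP-D3(BJ)/def2-SVP moves the barrier, counted from the separated molecules, by 0.3 kcal/mol: the two values count as about the same; both barriers are in electronic energy in the gas phase. A third functional comes with two basis sets. With one of these, set against B3LYP-D3(BJ)/def2-SVP, ωB97X-D/6-311+G(d,p)//B3LYP-D3(BJ)/def2-SVP raises the barrier, counted from the separated molecules, by 5.9 kcal/mol; both barriers are in electronic energy in the gas phase. With the other, set against B3LYP-D3(BJ)/def2-SVP, ωB97X-D/def2-TZVP//B3LYP-D3(BJ)/def2-SVP raises the barrier, counted from the separated molecules, by 10.2 kcal/mol; both barriers are in electronic energy in the gas phase.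

Now the barriers themselves, level by level, opening with the geometry's own. One set of structures, the saddle point and the minima on both sides as optimised at B3LYP-D3(BJ)/def2-SVP, gives a barrier in electronic energy above the separated molecules in the gas phase of 10.6 kcal/mol at B3LYP-D3(BJ)/def2-SVP, 9.8 kcal/mol at B3LYP-D3(BJ)/6-31G(d), 10.9 kcal/mol at PBE0-D3(BJ)/def2-SVP, 16.5 kcal/mol at ωB97X-D/6-311+G(d,p) and 20.8 kcal/mol at ωB97X-D/def2-TZVP.

Now the reaction energies, in the same order of levels. The geometry's own level gives a -32.5 kcal/mol reaction energy at B3LYP-D3(BJ)/def2-SVP in the gas phase, in electronic energy, between the separate, relaxed molecules of the two sides. The change of basis set brings a -32.4 kcal/mol reaction energy at B3LYP-D3(BJ)/6-31G(d)//B3LYP-D3(BJ)/def2-SVP in the gas phase, in electronic energy, between the separate, relaxed molecules of the two sides, and the change of functional brings a -40.0 kcal/mol reaction energy at PBE0-D3(BJ)/def2-SVP//B3LYP-D3(BJ)/def2-SVP in the gas phase, in electronic energy, between the separate, relaxed molecules of the two sides. The third functional, on its two basis sets, brings a -34.1 kcal/mol reaction energy at ωB97X-D/6-311+G(d,p)//B3LYP-D3(BJ)/def2-SVP in the gas phase, in electronic energy, between the separate, relaxed molecules of the two sides and a -29.6 kcal/mol reaction energy at ωB97X-D/def2-TZVP//B3LYP-D3(BJ)/def2-SVP in the gas phase, in electronic energy, between the separate, relaxed molecules of the two sides.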